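In the step `C[C@H](c1ccc(Br)cc1)[CH:7]=[O+:1][BH3-:9]>>C[C@H](c1ccc(Br)cc1)[CH2:7][O:1][BH2:9]`, the reacting carbon C7 carries one hydrogen and one carbon neighbour. That neighbour is a stereocentre, and on it sit a methyl group, a hydrogen and a phenyl ring with bromine at the position opposite the attachment. The oxygen of the formyl group, O1, is bound to boron: this is what you get when borane sits on the oxygen of the aldehyde, a Lewis adduct with the carbon-oxygen double bond still drawn in place. O1 carries a formal positive charge and B9 a formal negative one. B9 bears three hydrogens, and the one that moves is H9. In the one step drawn, H9 goes from boron to carbon: B9-H9 breaks, H9-C7 forms, and C7-O1 drops to a single bond. The product is an alkoxyborane, a neutral molecule in which C7 now bears two hydrogens, O1 is a plain oxygen linking C7 and B9, and B9 bears two hydrogens and no formal charge.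

Of this reaction's class 37 reactions are computed by us and summarised on a card (the numbers of one class's reactions, counted together); each is, as drawn, a hydride shift from boron to carbon in the Lewis adduct of a borane and a carbonyl compound; these reactions all start from the adduct of an aldehyde whose formyl group stands on a saturated carbon, and borane or dimethylborane, and have their barrier counted from that adduct, not from the free reactants. Energies are electronic energies at ωB97M-V/def2-TZVP//B3LYP-D3(BJ)/def2-SVP in the gas phase; a barrier counts from the minimum at the reactant end of the path. With 13.3 kcal/mol as their median, eight of ten of the card's barriers fall between 11.0 kcal/mol and 14.1 kcal/mol. The card's test on itself: each member is left out in turn and given the median of the others; the mean absolute error is 0.9 kcal/mol, and 86% of the estimates lie within two kcal/mol. The card's estimate for this reaction, made without it, comes to 13.3 kcal/mol. For this reaction the calculation gives a barrier of 13.5 kcal/mol. This reaction's barrier falls inside the span of eight of ten of the card's barriers. At 0.2 kcal/mol too low, the estimate's miss is smaller than the card's mean error of 0.9 kcal/mol. At the saddle point, eight of ten of the card's reactions show H9-C7 at 1.94 Å to 2.12 Å; estimate 2.07 Å, calculation 2.10 Å; eight of ten of the card's reactions show B9-H9 at 1.24 Å to 1.26 Å; estimate 1.24 Å, calculation 1.24 Å.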